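Exam question: take the step below apart, bond by bond. How close are the two reacting carbons at the saddle point, and how high is the barrier there?

The step is `C12[C@@H](Cc3c(C1)cccc3)Oc1[c:7]c(N(C[CH:5]=[CH2:4])C(OCC)=O)nc(N)c1N=2>>c12c(nc3[c:7](c1O[C@@H]1Cc4ccccc4CC1=N2)[C@@H:5](CN3C(OCC)=O)[CH2:4])N`. Read left to right, the step is a five-membered ring closure by an aryl radical on an allyl group.

In the reactant, C7 is a ring carbon that carries the unpaired electron, in a ring that also holds one nitrogen. On one side of C7 stands the ring carbon bearing the ring oxygen. On the other side stands the ring carbon bonded to an exocyclic nitrogen, and that nitrogen carries the ethoxycarbonyl group and the allyl group. The allyl group runs through a methylene carbon to C5, and C5 is double-bonded to C4.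

The drawn structures show one new bond: C5-C7 forms. C4-C5 turns into a single bond. In the product, C4 is a methylene carbon bearing the unpaired electron, outside the new ring, and C5 carries it as a substituent.

Two questions about geometry come next. What separates C5 and C7 in the transition structure, and what has happened to the double bond there? For the double bond, the reference is C4-C5 at 1.32 Å at the reactant end. The calculation places C5-C7 at 2.39 Å at the saddle, beside C4-C5 measuring 1.34 Å at the saddle point. The other side of the step has C5-C7 of length 1.51 Å at the path's product end and C4-C5 at 1.49 Å at the end of the path.

Now the energies: the zero is the reactant-side minimum, in gas-phase free energy (low modes treated after Grimme, at 298 K and 1 atm). OrbMol v2 (a neural network potential) provided the energies and structures.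

How high is the climb? The computation returns a 1.9 kcal/mol barrier. And where does the step land? It comes out with a reaction energy of -37.1 kcal/mol from the first minimum to the last. The barrier comes from one starting conformer. The potential imitates ωB97M-V/def2-TZVPD.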